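I begin with what the forecaster had. It could see the structures, the bonds that change, the level, the medium and what was asked. It could see no number of the calculation.

The step as drawn is this: `FC(F)(c1nc([nH]c(c1)=O)-n1nc(C)cc1N(CCOC)[C:6]([O:9][C:1](C)([CH3:3])C)=[O:4])F>>c1c([nH]c(-n2nc(cc2N([C:6]([OH:4])=[O:9])CCOC)C)nc1C(F)(F)F)=O.[C:1](C)(C)=[CH2:3]`. As drawn, the step is a loss of isobutene from a tert-butyl carbamate.

I read the left side. C6 carries O4 and O9, and C6 sits on a nitrogen. O9 joins C6 to the tertiary carbon C1. C3 is one of the three methyl carbons on C1, and H3 sits on C3. On the right side, the former H3 sits on O4, and C1 and C3 belong to isobutene. So O4-H3 forms, O9-C1 breaks and C3-H3 breaks. One bond forms and two break. As drawn, C6-O4 becomes a single bond. C6-O9 rises to a double bond, and so does C1-C3.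

Now the forecast. The forecaster reasoned that the transition state should be strongly polarized. It pictured a tert-butyl cation paired with a carbamate anion. The forecaster judged that the tertiary center would stabilize this charge through its methyl groups, which should make the step easier than for a primary or secondary ester. The forecaster argued that the electron-poor pyrazole would pull density from the nitrogen. That should make the departing carboxylate a better leaving group, and it should also make the carbonyl oxygen a weaker base. The forecaster concluded that these effects would largely cancel. It reasoned that a purely electronic energy should sit a little above a value inferred from kinetics. From this it guessed a barrier. The forecaster expected O9-C1 to be very stretched at the transition state, and it reasoned that this would reflect ion-pair character. It expected C3-H3 to be only moderately lengthened, since the proton should be near mid-flight.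

I turn to the calculation. Structures and energies stem from a neural network potential, OrbMol v2. The potential mimics ωB97M-V with def2-TZVPD. A small network taught on like steps at the potential's target DFT level corrected each electronic energy. Gas-phase electronic energy is meant, measured from the path's first minimum.

How high is the step? The reactant faces a 40.6 kcal/mol barrier. The blind forecast of 40.0 kcal/mol for the barrier lay 0.6 kcal/mol too low. The path was traced from a single initial conformer.

And the products? They come with a reaction energy of 10.2 kcal/mol between the minima at either end, where the products lie together as one complex.

I go to the bonds now. GFN2-xTB yielded the Wiberg bond orders.

I take the new bond. The transition state has an O4-H3 separation of 1.41 Å in the transition state, and the product has O4-H3 measuring 0.98 Å at the path's end. Its bond order comes next. I read O4-H3 with a bond order of 0.27 at the saddle point. Around C6 I see C6-O4 with a bond order of 1.35 and C6-O9 with a bond order of 1.44. In the isobutene part I see C1-C3 with a bond order of 1.35. For the two bonds that break, I read O9-C1 with a bond order of 0.19 and C3-H3 with a bond order of 0.55.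

I want the lengths of those two. The reactant has O9-C1 measuring 1.47 Å at the start of the path, and the transition state has O9-C1 of length 2.20 Å in the transition state. The guess of 2.35 Å for O9-C1 turned out 0.15 Å too long.

The bond to the moving hydrogen remains. The reactant has C3-H3 of length 1.09 Å at the path's reactant end, and the transition state has a C3-H3 length of 1.25 Å in the transition structure. The guess of 1.28 Å for C3-H3 lay 0.03 Å too long. Zero-point energy is not part of the electronic energies, and a hydrogen moves in this step.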